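`CC/[CH:5]=[N+:4](/C)[CH2-:3].C/[CH:8]=[CH:7]\C(F)(F)F`

The ring in which the bonds change has five atoms: C3, N4 and C5 from `CC/[CH:5]=[N+:4](/C)[CH2-:3]`, C7 and C8 from the alkene. In one reaction the alkene is `C/[CH:8]=[CH:7]\C(F)(F)F`, in the other `C/[CH:8]=[CH:7]\OC(F)(F)F`. Drawn whole, the trifluoromethyl reaction is `CC/[CH:5]=[N+:4](/C)[CH2-:3].C/[CH:8]=[CH:7]\C(F)(F)F>>CC[C@@H:5]1[N:4](C)[CH2:3][C@@H:8](C)[C@H:7]1C(F)(F)F`. In both reactions C5-C7 and C3-C8 form, and the ring closes.

What has been changed? Only the group on C7: the trifluoromethyl group is joined to C7 through its carbon, the trifluoromethoxy group through its oxygen. C7 is itself one end of a new bond, C5-C7. Its neighbour C8 carries a methyl group in both members and is one end of the other new bond, C3-C8. Does the barrier change with the group? Does the bond at C7 answer to the change, or the bond at C8? And what becomes of the charges on these two atoms?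

How high is the barrier in each member? What follows is electronic energy at ωB97M-V/def2-TZVP on geometries from B3LYP-D3(BJ)/def2-SVP in the gas phase, with each barrier counted from the separated molecules, wherever nothing else is named. In the calculation, from the trifluoromethoxy member to the trifluoromethyl member the barrier in electronic energy above the separated molecules at ωB97M-V/def2-TZVP//B3LYP-D3(BJ)/def2-SVP in the gas phase goes down by 5.1 kcal/mol, from 2.4 kcal/mol to -2.7 kcal/mol. For comparison, the barrier in electronic energy above the separated molecules at B3LYP-D3(BJ)/def2-SVP in the gas phase for the trifluoromethoxy member, -1.5 kcal/mol, is higher than that for the trifluoromethyl member, -7.5 kcal/mol.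

Now the transition states, both endo in shape. The charges are IAO charges and the bond orders are of Wiberg's kind, in the IAO basis, at B3LYP-D3(BJ)/def2-SVP. The transition state is early in both members.

How long is the new bond at the atom that carries the group? C5-C7 at the transition state of the trifluoromethoxy member, 2.42 Å, is shorter than that bond at the transition state of the trifluoromethyl member, 2.56 Å. Next come C3-C8 and the atoms C3 and C5: the two members are about the same in the C3-C8 distance, the charge on C5 and the charge on C3, all at the transition state.

How do the two new bonds compare within each member? C5-C7 at the transition state of the trifluoromethoxy member, 2.42 Å, is shorter than C3-C8, 2.49 Å. In the other member, C5-C7 at the transition state of the trifluoromethyl member, 2.56 Å, is longer than C3-C8, 2.50 Å. How far along is each bond? C3-C8 and C5-C7 are about equally far along at the transition state of the trifluoromethoxy member, and C3-C8 and C5-C7 are about equally far along at the transition state of the trifluoromethyl member.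

Where does the step end? The ring products are `CC[C@H]1[C@H](C(F)(F)F)[C@H](C)CN1C` and `CC[C@@H]1[C@@H](OC(F)(F)F)[C@@H](C)CN1C`. For the energy between the two ends of the step, the reaction energy in electronic energy between the separate, relaxed molecules of the two sides at ωB97M-V/def2-TZVP//B3LYP-D3(BJ)/def2-SVP in the gas phase for the trifluoromethoxy member, -73.4 kcal/mol, is higher than that for the trifluoromethyl member, -74.8 kcal/mol.

What charge sits on the two alkene carbons at the saddle point? At the atom with the group, the charge on C7 at the transition state of the trifluoromethoxy member, -0.02 e, is more positive than that at the transition state of the trifluoromethyl member, -0.26 e. At its neighbour, the charge on C8 at the transition state of the trifluoromethoxy member, -0.17 e, is more negative than that at the transition state of the trifluoromethyl member, -0.12 e.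

Does the charge on C8 go along with the barrier here?

In this pair the lower barrier in electronic energy above the separated molecules at ωB97M-V/def2-TZVP//B3LYP-D3(BJ)/def2-SVP in the gas phase goes with the less negative charge on C8 at the transition state.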